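For the step `C[C:5](Cl)=[C:9]=O.CC[C:8](C)=[C:6]=O>>CC[C@:8]1(C)[C:9](=O)[C@@:5](C)(Cl)[C:6]1=O`, which bonds change between which atoms, and what barrier does the calculation give? In `C[C:5](Cl)=[C:9]=O`, a methyl group and a chlorine atom sit on C5, which is doubly bonded to the carbonyl carbon C9; in `CC[C:8](C)=[C:6]=O`, an ethyl group and a methyl group sit on C8, which is doubly bonded to the carbonyl carbon C6. The step drawn here, read from left to right, is a [2+2] cycloaddition of two ketenes to a cyclobutane-1,3-dione. C5-C6 forms between the chlorine-bearing carbon of one ketene and the carbonyl carbon of the other. C9-C8 forms between the remaining pair: the carbonyl carbon of the chlorine-bearing ketene and the carbon that bears the ethyl group. C5-C9 drops to a single bond, and C8-C6 drops to a single bond. The product `CC[C@:8]1(C)[C:9](=O)[C@@:5](C)(Cl)[C:6]1=O` is a four-membered carbon ring. C5 and C8 stand opposite each other in it, as do the carbonyl carbons C9 and C6. The drawing specifies a configuration at C5 and at C8. As its zero a barrier has the separated molecules; nothing was optimised in a solvent model: the gas-phase geometries are kept, and the energy in such a model is computed on them as they are; barriers are told in electronic energy, at B3LYP-D3(BJ)/def2-SVP. For this step the calculation gives a barrier of 15.5 kcal/mol in the gas phase and of 14.1 kcal/mol in a conductor-like polarizable continuum model of toluene; the shift with the change of medium is -1.4 kcal/mol. Across the 51 steps counted in this class, the median shift of the barrier is -2.5 kcal/mol; eight of ten lie between -3.5 kcal/mol and -1.7 kcal/mol; this step does not belong to those counted and lies above that span. For a further step that belongs to this class, the barrier in the gas phase less 2.5 kcal/mol serves as the estimate of the one in the conductor-like model of toluene; that estimate has a margin of 1.0 kcal/mol (so far does the span reach from its median); the margin speaks of the shift alone and leaves open whether the continuum model is right. This step's barrier by the rule is 15.5 kcal/mol less 2.5 kcal/mol, which is 13.0 kcal/mol; computed in the conductor-like model of toluene, the barrier is 14.1 kcal/mol, and that leaves 1.1 kcal/mol, outside the margin; had nothing been taken off, 1.4 kcal/mol would lie between the two.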